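`C[C:10](c1ccccc1F)=[CH2:7].C[C:6](=[O:5])[O:1][OH:3]`

Bonds C7-O3, C10-O3 and H3-O5 have to be made, and bonds O3-H3 and O3-O1 have to be broken, in this reaction: `C[C:10](c1ccccc1F)=[CH2:7].C[C:6](=[O:5])[O:1][OH:3]>>C[C@:10]1(c2ccccc2F)[CH2:7][O:3]1.C[C:6]([OH:5])=[O:1]`. The step drawn here, read from left to right, is an epoxidation of an alkene by a peracid (the Prilezhaev reaction).

What are you looking at on the left? One molecule is the alkene `[CH2:7]=[C:10](C)c1ccccc1F`, and its two alkene carbons are worth reading one at a time. C7 is a methylene end carrying two hydrogens. C10 carries a methyl group and a phenyl ring, and that ring has a fluorine on the ring carbon next to the one joined to C10. The other molecule is the peracid `C[C:6](=[O:5])[O:1][OH:3]`, which is peracetic acid. Its C6 carries a methyl group, a double bond to O5 and a single bond to O1. O1 is joined to O3, and O3 carries H3.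

Now the right side: what do you find there? One product is the epoxide `C[C@:10]1(c2ccccc2F)[CH2:7][O:3]1`, in which O3 is bonded to both C7 and C10, closing a three-membered ring. C7-C10 drops to a single bond. C10 is a stereocentre in this product, drawn with one configuration. Which oxygen of the peracid is in that ring? It is O3, the one that carried H3.

The other product is acetic acid, `C[C:6](=[O:1])[OH:5]`. And where is H3? It passes from O3 to O5, now the hydroxyl oxygen on C6. C6-O5 drops to a single bond, and O1-C6 rises to a double bond. What of O1? Its one neighbour is C6.

The energies are electronic, in the gas phase; reaction energies are differences between the separate, relaxed molecules of the two sides; the two levels differ in how the energy is computed, not in the structures: the geometries are those of B3LYP-D3(BJ)/def2-SVP. At B3LYP-D3(BJ)/def2-SVP this step's reaction energy is -49.3 kcal/mol; at B3LYP-D3(BJ)/def2-TZVP it is -46.1 kcal/mol, a shift of +3.2 kcal/mol. Among the 503 steps counted for this class, the same change of level shifts the reaction energy by +2.8 kcal/mol in the median, by +2.3 kcal/mol to +3.4 kcal/mol in eight of ten; this step is among those counted and lies inside that span. For a further step in this class, add 2.8 kcal/mol to the value at B3LYP-D3(BJ)/def2-SVP, and the result estimates that step's reaction energy at B3LYP-D3(BJ)/def2-TZVP, give or take 0.6 kcal/mol, that span's farthest reach from its median; the margin tells how well the one level can stand in for the other in this class, not how accurate either is. Applied to this step, the rule turns -49.3 kcal/mol into -46.5 kcal/mol (plus 2.8 kcal/mol); the value computed at B3LYP-D3(BJ)/def2-TZVP is -46.1 kcal/mol; the difference, 0.4 kcal/mol, is inside the margin.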